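What can be read off the structures, with no calculation at all? In `C/[CH:10]=[CH:5]/C` the double bond joins C10 and C5, and each of these two carbons carries one methyl group. In `N#Cc1ccc([C:8](=[O:9])[O:4][OH:7])cc1` the oxygen O7 carries H7 and is bonded to O4. O4 sits on the carbonyl carbon C8, and O9 is the carbonyl oxygen. C8 is bonded to a benzene ring, and that ring carries a cyano group.

The step as drawn is `C/[CH:10]=[CH:5]/C.N#Cc1ccc([C:8](=[O:9])[O:4][OH:7])cc1>>C[C@@H:10]1[C@@H:5](C)[O:7]1.N#Cc1ccc([C:8]([OH:9])=[O:4])cc1`. The step drawn here, read from left to right, is an epoxidation of an alkene by a peracid (the Prilezhaev reaction).

Which bonds have to change? C10-O7, C5-O7 and H7-O9 form, while O7-H7 and O7-O4 break. C10-C5 drops to a single bond, C8-O9 drops to a single bond and O4-C8 rises to a double bond.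

What might one predict from this alone? The forecaster reasoned that a carbon-carbon pi bond and a weak oxygen-oxygen single bond would be traded for two strong carbon-oxygen single bonds. It expected those gains to outweigh the cost of the three-membered ring. The forecaster reasoned that the two methyl groups would make the double bond a better nucleophile toward O7. It also reasoned that the cyano group would make O7 more electrophilic. Both effects were expected to lower the barrier.

A sceptic asks what the word barrier is to mean here, and the answer has to come ahead of any number: here the level is ωB97M-V/def2-TZVP//B3LYP-D3(BJ)/def2-SVP in the gas phase, energies are told in electronic energy and a barrier is measured from the separated molecules, save where something else is named.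

How high is the saddle point, then? The step faces a barrier of 18.2 kcal/mol in electronic energy above the separated molecules at ωB97M-V/def2-TZVP//B3LYP-D3(BJ)/def2-SVP in the gas phase. The blind forecast of 14.0 kcal/mol for the barrier in electronic energy above the separated molecules at ωB97M-V/def2-TZVP//B3LYP-D3(BJ)/def2-SVP in the gas phase turned out 4.2 kcal/mol too low.

Is that the only honest figure? The count can also begin at the complex that the two partners form. From that minimum the calculation gives a barrier of 23.0 kcal/mol in electronic energy above the complex of the two partners at ωB97M-V/def2-TZVP//B3LYP-D3(BJ)/def2-SVP in the gas phase. How far apart do the two zeros lie? Counted from the complex of the two partners the barrier in electronic energy at B3LYP-D3(BJ)/def2-SVP in the gas phase is 6.9 kcal/mol higher than counted from the separated molecules. The depth of the complex is no sharp number here: in a double-zeta basis close partners borrow each other's basis functions, and that lowers both the complex and the transition state by a few kcal/mol against the separated molecules.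

What happens if the geometries stay as they are and only the method of the energy changes? With the saddle point and the minima on both sides kept as optimised at B3LYP-D3(BJ)/def2-SVP, the barrier in electronic energy above the separated molecules in the gas phase comes to 7.8 kcal/mol at B3LYP-D3(BJ)/def2-SVP, 19.9 kcal/mol at M06-2X/6-31G(d), 11.4 kcal/mol at PBE0-D3(BJ)/def2-SVP, 18.2 kcal/mol at ωB97X-D/def2-TZVP and 18.2 kcal/mol at ωB97M-V/def2-TZVP.

How large is each shift against the level of the geometries? For the first comparison, going from B3LYP-D3(BJ)/def2-SVP to M06-2X/6-31G(d)//B3LYP-D3(BJ)/def2-SVP, in electronic energy in the gas phase, raises the barrier, counted from the separated molecules, by 12.1 kcal/mol. Next, going from B3LYP-D3(BJ)/def2-SVP to PBE0-D3(BJ)/def2-SVP//B3LYP-D3(BJ)/def2-SVP, in electronic energy in the gas phase, raises the barrier, counted from the separated molecules, by 3.6 kcal/mol. And for the third, going from B3LYP-D3(BJ)/def2-SVP to ωB97X-D/def2-TZVP//B3LYP-D3(BJ)/def2-SVP, in electronic energy in the gas phase, raises the barrier, counted from the separated molecules, by 10.4 kcal/mol.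

Where does the step lead? The step has a -53.6 kcal/mol reaction energy in electronic energy between the separate, relaxed molecules of the two sides at ωB97M-V/def2-TZVP//B3LYP-D3(BJ)/def2-SVP in the gas phase. The blind forecast of -58.0 kcal/mol for the reaction energy in electronic energy between the separate, relaxed molecules of the two sides at ωB97M-V/def2-TZVP//B3LYP-D3(BJ)/def2-SVP in the gas phase turned out 4.4 kcal/mol too low. The path has a -59.3 kcal/mol reaction energy in electronic energy between the minima at the two ends of the path at ωB97M-V/def2-TZVP//B3LYP-D3(BJ)/def2-SVP in the gas phase. The same path has a -59.4 kcal/mol reaction energy in electronic energy between the minima at the two ends of the path at B3LYP-D3(BJ)/def2-SVP in the gas phase.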